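Which bonds have to be made, and which broken, in `O=c1o[cH:8][c:3](-c2ccccc2)[cH:2][cH:4]1.FC(F)(F)[C:5]#[CH:6]>>O=C1O[C@@H:8]2[C:3](c3ccccc3)=[CH:2][C@H:4]1[CH:6]=[C:5]2C(F)(F)F`?

As drawn, from left to right, this step is a Diels-Alder reaction of a 2-pyrone with an alkyne.

Two bonds form, C4-C6 and C8-C5, each joining a ring carbon of the pyrone to a carbon of the alkyne. No bond breaks outright; the other changes are changes of bond order.

Which atoms of the pyrone carry the new bonds? The pyrone is a six-membered ring of five carbons and one oxygen. The ring oxygen is bonded to C8 on one side and to the carbonyl carbon on the other, and C4 is the ring carbon bonded to that carbonyl carbon. C8 and C4 are therefore the two ends of the chain C8, C3, C2, C4, and each bears one hydrogen.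

What sits along that chain? C3 bears a phenyl group and C2 a hydrogen. Written with localised double bonds, the ring has them at C3-C8 and C4-C2.

What does the alkyne bring? Its triple bond is C5-C6; C6 bears a hydrogen and C5 the trifluoromethyl group. C5 thus joins C8, the carbon bonded to the ring oxygen, and C6 joins C4, the carbon bonded to the carbonyl carbon.

What happens to the remaining bonds? C3-C8 and C4-C2 each drop to a single bond, C2-C3 rises to a double bond, and the triple bond C6-C5 becomes a double bond.

What is new in the product? A six-membered carbon ring runs through C4, C6, C5, C8, C3 and C2. C4 and C8 are now bridgeheads, each bearing one hydrogen and linked by three two-atom bridges: the carbonyl carbon with the oxygen, C2 with C3, and C6 with C5.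

Gas phase, electronic energies, barriers from the separated molecules; the geometries come from B3LYP-D3(BJ)/def2-SVP. +4.0 kcal/mol: by so much this step's barrier moves from B3LYP-D3(BJ)/def2-SVP, 12.8 kcal/mol, to B3LYP-D3(BJ)/def2-TZVP, 16.8 kcal/mol. Among the 77 steps of its class computed alike the median move is +3.7 kcal/mol; between +3.1 kcal/mol and +4.6 kcal/mol lie eight of ten: this step lies inside that span. The barrier at B3LYP-D3(BJ)/def2-SVP with the class's median added came within 0.9 kcal/mol of the barrier at B3LYP-D3(BJ)/def2-TZVP in eight of ten or more of these steps: allow for as much on a next step of the class. For this step the sum is 16.5 kcal/mol and the barrier at B3LYP-D3(BJ)/def2-TZVP 16.8 kcal/mol: 0.3 kcal/mol apart, within the allowance; taken as it is, the barrier at B3LYP-D3(BJ)/def2-SVP misses that at B3LYP-D3(BJ)/def2-TZVP by 4.0 kcal/mol; this step is one of the 77 steps counted.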